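The forecaster in this case saw the structures, the bonds that change, the level and the medium. It had no computed energy, no computed length and no computed bond order. The step as drawn is `[c:4]1([c:7](C=O)[cH:1][c:3]([O:12][CH2:11][CH:10]=[CH2:2])[n:8][cH:9]1)OCc1c(nccc1)-c1n(ncc1)C(C)C>>[CH:10](=[CH2:11])[CH2:2][C@H:1]1[C:7](=[C:4](OCc2c(nccc2)-c2n(C(C)C)ncc2)[CH:9]=[N:8][C:3]1=[O:12])C=O`. This is the Claisen rearrangement of an allyl aryl ether.

The reactant carries a six-membered ring with one nitrogen atom. Within that ring, C3 bears O12, and O12 bears the allyl chain C11, C10 and C2. C1 is a ring carbon bearing hydrogen, bonded to C3 and to C7. C7 bears the formyl group. C4 bears an ether oxygen, whose methylene group links it to a second pyridine ring. As drawn, C2-C1 forms and C11-O12 breaks. In the product, C1 bears hydrogen and the allyl group, the allyl double bond has moved from C2-C10 to C10-C11, O12 is a carbonyl oxygen on C3, C4 is doubly bonded to C7, and N8 is doubly bonded to C9.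

The forecaster reasoned that the cost would lie mainly in the lost aromatic stabilisation of the ring. The forecaster also reasoned that a pyridine ring should be somewhat less aromatic than benzene. The forecaster argued that the amide-like unit forming next to the nitrogen should give some stabilisation (probably a mistake, as this unit is an N-acyl imine, whose nitrogen lone pair lies in the ring plane and gives little amide resonance). The formyl group should ease the shift slightly, and the alkoxy group on C4 should help a little through a push-pull arrangement. The forecaster judged the remote pyridylmethyl substituent to have little effect. On the geometry, the forecaster assumed that bond breaking would run somewhat ahead of bond making. The forecaster expected C11-O12 to be strongly stretched. It expected C2-C1 to remain the longer bond because C1 should resist pyramidalizing until late.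

Values are gas-phase electronic energy, counted from the minimum at the start of the path, unless noted. Both geometries and energies stem from OrbMol v2, which is a neural network potential. The overall change comes with a reaction energy of 11.3 kcal/mol, between the two end minima. The step itself carries a barrier of 40.9 kcal/mol. The blind forecast of 34.0 kcal/mol for the barrier lies 6.9 kcal/mol under the calculated value. The barrier is that of one initial conformer.

GFN2-xTB yielded the Wiberg bond orders. The saddle point shows a C2-C1 bond order of 0.36 at the transition state and a C11-O12 bond order of 0.32. In the allyl chain the same structure has a C10-C11 bond order of 1.48 and a C2-C10 bond order of 1.45. The carbon bonds of the ring come out as a C3-C1 bond order of 1.18, a C1-C7 bond order of 1.23 and a C7-C4 bond order of 1.42. Around N8 the saddle point has a C3-N8 bond order of 1.18, a C4-C9 bond order of 1.21 and a C9-N8 bond order of 1.61. Toward C3, O12 has an O12-C3 bond order of 1.45.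

Turning to the distances, the reactant has C11-O12 measuring 1.44 Å at the path's reactant end, and the saddle point has C11-O12 measuring 2.06 Å in the transition structure. The forecast of 2.15 Å for C11-O12 is 0.09 Å longer than the calculated value. For the forming bond, the product has C2-C1 measuring 1.55 Å at the path's product end, and the saddle point has C2-C1 at 2.13 Å at the transition state. The guess of 2.35 Å for C2-C1 is 0.22 Å longer than the calculated value. The potential imitates ωB97M-V in def2-TZVPD. A shift fitted to DFT on like steps lowered the energy of the saddle point by three tenths of a kcal/mol.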